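The groups on and next to the reacting atoms can be read directly from the reaction as drawn, `CC(=O)c1ccc([N+:8]([CH-:4][CH:3]=[CH2:6])=[CH2:9])cc1>>CC(=O)c1ccc([N:8]2[CH:4]=[CH:3][CH2:6][CH2:9]2)cc1`. The step drawn here, read from left to right, is a 1,5-electrocyclisation of a C-vinyl azomethine ylide.

The nitrogen N8 carries a benzene ring with an acetyl group at the para position, and this aryl group appears unchanged on both sides of the arrow. In the reactant, N8 bears a formal positive charge and is joined to three carbons: a carbon of the benzene ring, C4 by a single bond, and C9 by a double bond. C9 is a methylene end with two hydrogens and no further substituent. C4 bears a formal negative charge and one hydrogen, and its remaining neighbour is C3. C3 also bears one hydrogen and is double-bonded to C6, a second methylene end with two hydrogens. The five atoms C9, N8, C4, C3 and C6 form an open chain with a methylene carbon at each end, so a bond between those ends closes a ring. Each of these carbons keeps its hydrogens as drawn.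

The new bond C9-C6 forms between the two methylene ends. C4-C3 rises to a double bond. N8-C9 drops to a single bond, and C3-C6 drops to a single bond. The product, `CC(=O)c1ccc([N:8]2[CH:4]=[CH:3][CH2:6][CH2:9]2)cc1`, is neutral and contains a new five-membered ring made up of N8, C4, C3, C6 and C9, with the aryl group on N8, an alkene between C4 and C3, and methylene groups at C6 and C9.

Electronic energies in the gas phase, barriers from the reactant at its lowest located minimum; both levels on geometries from B3LYP-D3(BJ)/def2-SVP. This step's barrier reads 8.5 kcal/mol at B3LYP-D3(BJ)/def2-SVP and 7.1 kcal/mol at ωB97M-V/def2-TZVP, a move by -1.4 kcal/mol. For that change the class's median is -1.6 kcal/mol over 49 steps computed alike; eight of ten lie between -1.9 kcal/mol and -0.7 kcal/mol; this step lies inside that span. Add the class's median to a barrier at B3LYP-D3(BJ)/def2-SVP: in eight of ten or more of these steps the sum lay within 0.9 kcal/mol of the barrier at ωB97M-V/def2-TZVP; on a next step of the class allow for as much. On this step itself 8.5 kcal/mol with the median added gives 6.9 kcal/mol, 0.2 kcal/mol from the 7.1 kcal/mol at ωB97M-V/def2-TZVP: within that allowance; taken as it is, the barrier at B3LYP-D3(BJ)/def2-SVP misses that at ωB97M-V/def2-TZVP by 1.4 kcal/mol; this step is one of the 49 steps counted.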